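`O=C[C:9]([CH:6]=[CH2:1])=[CH2:7].c1coc(C[CH:4]=[O:3])c1`

The ring in which the bonds change runs through C1, C6, C9, C7, O3 and C4, all labelled in the reaction as drawn: `O=C[C:9]([CH:6]=[CH2:1])=[CH2:7].c1coc(C[CH:4]=[O:3])c1>>O=C[C:9]1=[CH:6][CH2:1][C@@H:4](Cc2ccco2)[O:3][CH2:7]1`

As drawn, from left to right, this step is a hetero-Diels-Alder reaction of a diene with a heterodienophile.

What changes along that ring? C1-C4 forms between a methylene end of `[CH2:1]=[CH:6][C:9](=[CH2:7])C=O` and the aldehyde carbon of `[O:3]=[CH:4]Cc1ccco1`. C7-O3 forms between the other methylene end and the aldehyde oxygen. C6-C9 rises to a double bond. C1-C6 drops to a single bond, C9-C7 drops to a single bond and C4-O3 drops to a single bond. The formyl group on C9 and the furylmethyl group on C4 stand outside that ring.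

Where do the structures come from? At the saddle point the reacting atoms form a ring of six atoms, and its shape is exo. This saddle point and the minima on both sides were optimised at B3LYP-D3(BJ)/def2-SVP, in the gas phase. Every other level named here is a single point on those geometries.

How high is the barrier at the geometry's own level? Here the level is B3LYP-D3(BJ)/def2-SVP in the gas phase, energies are told in electronic energy and a barrier is measured from the separated molecules, save where something else is named. For this step the calculation arrives at a barrier of 15.4 kcal/mol above the separated molecules, in electronic energy at B3LYP-D3(BJ)/def2-SVP in the gas phase.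

What barrier belongs to each of the other levels? Two of them share the functional of the geometry's own level and change the basis set. One of these yields a barrier of 14.1 kcal/mol above the separated molecules, in electronic energy at B3LYP-D3(BJ)/6-31G(d)//B3LYP-D3(BJ)/def2-SVP in the gas phase. The second yields a barrier of 18.6 kcal/mol above the separated molecules, in electronic energy at B3LYP-D3(BJ)/def2-TZVP//B3LYP-D3(BJ)/def2-SVP in the gas phase. The remaining level has a different functional and keeps the basis set of the geometry's own level, and it yields a barrier of 18.9 kcal/mol above the separated molecules, in electronic energy at ωB97X-D/def2-SVP//B3LYP-D3(BJ)/def2-SVP in the gas phase.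

What energy does the whole step release or take up, from the two molecules to the ring product? The geometry's own level yields a reaction energy that comes to -32.2 kcal/mol between the separate, relaxed molecules of the two sides, in electronic energy at B3LYP-D3(BJ)/def2-SVP in the gas phase. In the same order, the single points yield a reaction energy that comes to -32.7 kcal/mol between the separate, relaxed molecules of the two sides, in electronic energy at B3LYP-D3(BJ)/6-31G(d)//B3LYP-D3(BJ)/def2-SVP in the gas phase. Next stands a reaction energy that comes to -26.8 kcal/mol between the separate, relaxed molecules of the two sides, in electronic energy at B3LYP-D3(BJ)/def2-TZVP//B3LYP-D3(BJ)/def2-SVP in the gas phase. The last entry is a reaction energy that comes to -37.9 kcal/mol between the separate, relaxed molecules of the two sides, in electronic energy at ωB97X-D/def2-SVP//B3LYP-D3(BJ)/def2-SVP in the gas phase.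

How large is each shift of the barrier against the geometry's own level? Beginning with the first single point, from B3LYP-D3(BJ)/def2-SVP to B3LYP-D3(BJ)/6-31G(d)//B3LYP-D3(BJ)/def2-SVP the barrier, counted from the separated molecules, falls by 1.3 kcal/mol; both barriers are in electronic energy in the gas phase. For the second, from B3LYP-D3(BJ)/def2-SVP to B3LYP-D3(BJ)/def2-TZVP//B3LYP-D3(BJ)/def2-SVP the barrier, counted from the separated molecules, rises by 3.2 kcal/mol; both barriers are in electronic energy in the gas phase. For the remaining level, from B3LYP-D3(BJ)/def2-SVP to ωB97X-D/def2-SVP//B3LYP-D3(BJ)/def2-SVP the barrier, counted from the separated molecules, rises by 3.5 kcal/mol; both barriers are in electronic energy in the gas phase.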